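How far is the barrier of the step `C#C[CH2:8][CH2:9][OH:3]>>C#C[CH3:8].[O:3]=[CH2:9]` corrected, and what margin does a further step of its class need? The reacting atoms C8, C9, O3 and H3 make up the ring in which the bonds change, a ring of four atoms at the saddle point. A carbon-hydrogen bond forms, a carbon-carbon bond breaks, a hydrogen-oxygen bond breaks and a carbon-oxygen single bond becomes a double bond: this step and the other members of its class, steps that start from one molecule, taken from two public data sets and computed anew, share this pattern of bonds. For the class it counts which bonds change and which of them share an atom, nothing else in the molecule; no member has more than 10 non-hydrogen atoms.

The reactant `C#C[CH2:8][CH2:9][OH:3]` is a single open chain of four carbons, with a terminal carbon-carbon triple bond at one end and a hydroxyl group at the other. C8 is a methylene carbon that bears the ethynyl group and is joined to C9. C9 is a second methylene carbon and carries O3. O3 is the hydroxyl oxygen, and H3 is its hydrogen. In this step the O3-H3 bond breaks and the C8-H3 bond forms. The C9-C8 bond breaks, which divides the chain. O3-C9 rises to a double bond. Two molecules result: `C#C[CH3:8]`, where C8 is now a methyl carbon bearing the former H3 and the ethynyl group, and `[CH2:9]=[O:3]`, where C9 bears its two hydrogens and a double bond to O3, and O3 bears nothing else.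

In this class one molecule passes through the saddle point; level, geometries and harmonic frequencies: B3LYP-D3(BJ)/def2-SVP, gas phase; both barriers count from the minimum at the reactant end of the path. The energy that vibrations keep at absolute zero, the zero-point energy, differs between starting point and saddle point: that difference is added to the electronic barrier. The electronic barrier of this step, 89.1 kcal/mol, becomes 83.1 kcal/mol with zero-point energy: the correction amounts to -6.0 kcal/mol. The class is counted over 191 steps: their median correction is -4.9 kcal/mol, and four in five of them fall between -5.7 kcal/mol and -3.9 kcal/mol; the step told here lies under that range. On a further step of the class take 4.9 kcal/mol off the electronic barrier and keep a margin of 1.0 kcal/mol: that held in at least four of five counted steps. Checked on this step itself: 84.2 kcal/mol from the rule, 83.1 kcal/mol from the calculation, a distance of 1.1 kcal/mol, outside the margin.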